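I start with what is drawn. The reactant is `C1=NCCO1`, a five-membered ring. With labels it reads `C1=[N:2][CH2:5][CH2:6]O1`. N2 is doubly bonded to an unlabelled ring carbon, and that carbon carries the ring oxygen. N2 is singly bonded to C5. C5 is a methylene carbon, and H5 is one of its hydrogens. C5 is bonded to C6, a second methylene carbon. C6 is bonded to the ring oxygen. So the saturated edge of the ring is C5 and C6, with nitrogen on one side and oxygen on the other.

Now the product, `C(O[CH3:6])=[N+:2]=[CH-:5]`. It is an open chain. C6 has become a methyl carbon on the oxygen, and it now carries the former H5. C5 is a terminal carbon with a formal negative charge, doubly bonded to N2. N2 has a formal positive charge and two double bonds.

I list the changes. C6-C5 breaks, which opens the ring. C5-H5 breaks. C6-H5 forms. C5-N2 rises to a double bond. H5, C5 and C6 make up a three-membered ring at the transition state, and C5-N2 lies outside it.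

What would one expect from the structures alone? The forecaster reasoned that H5 could not settle on C6 while C6 still kept its full bond to C5. It therefore expected C6-C5 to stretch and weaken first, with H5 bridging across only afterwards. The forecaster pictured the hydrogen transfer finishing beyond the saddle point, so the path should look like two stages through one saddle point. The forecaster thought the charged open-chain product had no special support for its carbanion end. The reaction should then be strongly uphill, and the transition state should come late. The forecaster argued that a carbon-carbon single bond is lost, that a hydrogen migrates through a three-centre geometry, and that no comparably strong bond forms in return. The barrier was therefore expected to be very high.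

Now I walk the path. Two conventions come before any number. For the energies, the level is B3LYP-D3(BJ)/def2-SVP in the gas phase and the energies are given in electronic energy, unless something else is named; a barrier is counted from the minimum at the reactant end of the path. For the bonds, the bond orders are of Wiberg's kind, in the IAO basis and the charges are IAO charges.

My first stop is near the middle of the stretch. I look at the ring bond and at where H5 sits between its two carbons. The calculation finds that at 49% of the stretch of the path in which the bonds change the electronic energy at B3LYP-D3(BJ)/def2-SVP in the gas phase is 70.7 kcal/mol above the minimum at the reactant end of the path, with C6-H5 at 1.83 Å (bond order 0.10), C5-H5 at 1.11 Å (0.84), C6-C5 at 2.48 Å (0.45).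

Where is the top? The transition state lies at 62% of the stretch of the path in which the bonds change. The climb to that point comes out as a barrier of 75.1 kcal/mol in electronic energy above the minimum at the reactant end of the path at B3LYP-D3(BJ)/def2-SVP in the gas phase. On the same geometries, the second level of theory gives a barrier of 85.8 kcal/mol in electronic energy above the minimum at the reactant end of the path at ωB97M-V/def2-TZVP//B3LYP-D3(BJ)/def2-SVP in the gas phase. On the height, the blind forecast of 75.0 kcal/mol for the barrier in electronic energy above the minimum at the reactant end of the path at B3LYP-D3(BJ)/def2-SVP in the gas phase came out 0.1 kcal/mol too low, which counts as a hit.

Next I ask what the position of the saddle point says about its character. The blind forecast that the transition state would be late does not hold: judged by how far the bond changes have come, the transition state is central.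

Which bond moves when? I take the two breaking bonds. As for their sequence, the forecast that C6-C5 would change before C5-H5 along the path holds: along the path C5-H5 lags behind C6-C5. The forming bond needs its own statement: along the path C6-C5 changes before C6-H5.

Does that sequence split the path into parts? The blind forecast that the path would run in two stages does not hold: along the path the bonds change in one stage.

My second stop is the product end of the stretch. I check whether H5 has arrived on C6 and how far apart the two carbons stand. In the computed path, at 98% of the stretch of the path in which the bonds change the electronic energy at B3LYP-D3(BJ)/def2-SVP in the gas phase is 61.7 kcal/mol above the minimum at the reactant end of the path, with C6-H5 at 1.12 Å (bond order 0.89), C5-H5 at 1.96 Å (0.07), C6-C5 at 2.79 Å (0.04).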